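Student: How close can somebody come to this saddle point from the drawn structures alone, and where does such a forecast land beside the numbers?

Let us begin with what the forecaster could see, and what not. It saw the two reactants, `C#[CH:8]` and `[H]/N=[C:3](\N)[N:9](C)C`, and the two products, `C#[C:8][N:9](C)C` and `[H]/N=[CH:3]\N`. It was also told which bonds change. C3-H8 forms and N9-C8 forms. C8-H8 breaks and N9-C3 breaks. It saw nothing of the calculation: neither an energy, nor a length, nor a bond order. You can read the same things off the drawings yourself. H8 sits on the alkyne carbon C8 in the reactant and on C3 in the product. The dimethylamino nitrogen N9 is bonded to C3 in the reactant and to C8 in the product. The four reacting atoms C3, H8, C8 and N9 make up a ring of four atoms at the transition state.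

Now the forecaster's reasoning, kept brief. The forecaster pictured a four-centre exchange of two single bonds with no catalyst to help. It reasoned that no orbital arrangement would ease such an exchange, and that the alkyne would have to bend while the bond from N9 to C3 would have to stretch strongly. The forecaster concluded that the barrier should be very high, and it guessed a value inside the range that it thought usual for uncatalysed exchanges of this kind. On the geometry the forecaster pictured H8 bridging C8 and C3. It expected the products to lie above the reactants in energy. The forecaster inferred that the transition state should be late, and that H8 should already stand nearer to C3 than to C8. Its two guessed lengths for the bonds to H8 were chosen to say just that.

The saddle point and the energies are the RGD1 data set's: electronic energies at B3LYP-D3/TZVP in the gas phase, each side as the set optimised it, each molecule on its own. The set assigned the saddle point to this reaction with a trained classifier and reports no path followed from it at a DFT level. Bond orders (Wiberg, IAO basis) and IAO charges are ours, at B3LYP-D3(BJ)/def2-SVP on the set's geometries.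

Take the bridging hydrogen as the opening question, on its C3 side. The optimised saddle point has a C3-H8 distance of 1.42 Å at the transition state. The forecast of 1.25 Å for C3-H8 was 0.17 Å too short. On the other side of H8 the structure shows a C8-H8 distance of 1.49 Å. As for this second length, the forecast of 1.55 Å for C8-H8 was 0.06 Å too long, which counts as a hit. The two bonds to nitrogen complete the ring: there we find an N9-C8 distance of 1.46 Å and an N9-C3 distance of 1.69 Å.

Lengths alone do not tell how far each bond has changed between the reactant picture and the product picture, and for that we turn to the bond orders. For the two forming bonds, C3-H8 has made 47% of its change in bond order at the transition state, and N9-C8 has made 78% of its change in bond order. For the two breaking bonds, C8-H8 has made 62% of its change in bond order, and N9-C3 has made 44% of its change in bond order. Within the pair at C3, C3-H8 and N9-C3 are about equally far along at the transition state. On average the four forming and breaking bonds stand at 58% of their change in bond order at the transition state. Regarding the look of the saddle point as a whole: the blind forecast that the transition state would be late does not hold: the saddle point is central.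

What remains is the energy. The two sides are separated by a 7.0 kcal/mol reaction energy. For the back reaction the data set implies a reverse barrier above the separate products that comes to 76.2 kcal/mol. In the forward direction the calculation gives a barrier above the separate reactants that comes to 83.2 kcal/mol. The blind forecast of 92.0 kcal/mol for the barrier was 8.8 kcal/mol too high.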